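The fluoro member: `O=[C:9]=[CH:5]F.COC(=O)OC[CH:8]=[O:4]>>COC(=O)OC[C@H:8]1[C@H:5](F)[C:9](=O)[O:4]1`

The trifluoromethyl member: `O=[C:9]=[CH:5]C(F)(F)F.COC(=O)OC[CH:8]=[O:4]>>COC(=O)OC[C@@H:8]1[C@@H:5](C(F)(F)F)[C:9](=O)[O:4]1`

The two reactions shown share their class: either one, taken from left to right as drawn, is a [2+2] cycloaddition of a ketene with a carbonyl compound to a beta-lactone.

Same in both members: the aldehyde on the left-hand side. Its C8 is double-bonded to O4 and joined to a methylene, and that methylene carries a methyl carbonate through oxygen. Its partner on the left-hand side is the ketene, where C9 is double-bonded to C5 and also to an oxygen of its own, and C5 carries one hydrogen and the varied group. The right-hand side of each reaction is a single molecule, the beta-lactone, with a four-membered ring made of C5, C8, O4 and C9.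

Two bonds stand on the right-hand side that the left-hand side lacks: C5-C8 forms, and C9-O4 forms. Two double bonds are gone from the left-hand side: C5-C9 drops to a single bond, and C8-O4 drops to a single bond. C5 and C8 are stereocentres on the right-hand side, each drawn with a defined configuration.

The one group changed is the group on C5. In the fluoro member a fluorine atom is bonded directly to C5. In the trifluoromethyl member a carbon is bonded to C5, with three fluorines on that carbon. On both sides of both reactions the group sits on C5, an atom whose bonds change: on a ketene carbon at the left, on a ring carbon at the right, next to C8 and C9.

Only the level changes; the reaction energies stay electronic and in the gas phase; either member's reaction energy is a difference between the separate, relaxed molecules of the two sides: right-hand side less left-hand side; the four numbers rest on the structures optimised at B3LYP-D3(BJ)/def2-SVP; reaction energies are ranked with their signs, the more negative being the lower, and not ranked at 1.0 kcal/mol or less apart.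

The reaction energies at M06-2X/def2-TZVP are -44.6 kcal/mol (the fluoro member) and -31.9 kcal/mol (the trifluoromethyl member); the two differ by 12.7 kcal/mol, with the fluoro member the lower.

At ωB97M-V/def2-TZVP, -46.0 kcal/mol is computed as the reaction energy of the fluoro member, -33.4 kcal/mol as that of the trifluoromethyl member: a difference of 12.6 kcal/mol, and the fluoro member lies lower.

On paper, the trifluoromethyl member's reaction forwards and the fluoro member's backwards add up to an exchange, whose energy is the trifluoromethyl member's reaction energy less the fluoro member's.

The shifts from M06-2X/def2-TZVP to ωB97M-V/def2-TZVP are -1.4 kcal/mol (the fluoro member) and -1.5 kcal/mol (the trifluoromethyl member); the difference reads +12.7 kcal/mol at M06-2X/def2-TZVP and +12.6 kcal/mol at ωB97M-V/def2-TZVP and so changes by 0.1 kcal/mol.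

For this class the count runs over 461 pairs, which draw on 357 reactions: 0.3 kcal/mol is the median size of a difference's change, 1.6 kcal/mol that of a reaction energy's shift; in eight pairs out of ten the change is 0.5 kcal/mol or less; 388 pairs can be ranked at M06-2X/def2-TZVP, and at ωB97M-V/def2-TZVP the ranking is unchanged in 384, reversed in none and lost, as too close, in 4; this pair is part of that count.

Given a further pair from this class, the difference at ωB97M-V/def2-TZVP can be put equal to the one at M06-2X/def2-TZVP, a rule that is off by 0.5 kcal/mol or less eight times out of ten; in 384 of the 388 ranked pairs the lower member stays the same; single reaction energies are shifted at least twice as much, 1.6 kcal/mol against 0.3 kcal/mol in the median; the counts compare one setting with the other and give no verdict on either level.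

This pair: a change of 0.1 kcal/mol in the difference, within the 0.5 kcal/mol that covers eight pairs in ten; the fluoro member stays the lower member, at M06-2X/def2-TZVP and at ωB97M-V/def2-TZVP.

How often such an estimate holds was counted on some computed cases of the class; for further cases it may hold less often.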